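Take the six-membered cyclic nitrone `[O-:7][N+:6]1=[CH:5]CCCC1`, with C5 and O7 as the two reacting ends around N6, and set it against a terminal alkyne. The first alkyne is `C#CCCOC`, the second is `C#CCOC(=O)OC`. The first reaction, as drawn, is `C1CC[CH:5]=[N+:6]([O-:7])C1.COCC[C:4]#[CH:3]>>COCC[C:4]1=[CH:3][C@H:5]2CCCC[N:6]2[O:7]1`. Two bonds form, C5-C3 and O7-C4, the C3-C4 triple bond drops to a double bond, and the C5-N6 double bond drops to a single bond, closing a five-membered ring of C3, C4, O7, N6 and C5. C3 carries only its hydrogen, and C4 carries a methylene in both alkynes. The varied group hangs on that methylene: a methoxymethyl group in one member, a methoxycarbonyloxy group in the other. The change stands beyond the carbon next to C4, and the nitrone stays the same. In the methoxycarbonyloxy member an oxygen sits directly on that methylene, while in the methoxymethyl member a second methylene stands between it and the ether oxygen.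

The forecaster reasoned that the nitrone should act mainly by giving electrons into the empty orbital of the alkyne. It expected the carbonate oxygen to lower that orbital by induction from its place beside the triple bond. The ether oxygen, one carbon further out, should reach the triple bond only weakly. The forecaster judged that neither group would be conjugated with the triple bond, so the effect should stay small. The forecaster expected the methoxycarbonyloxy member to have the lower barrier, with a small gap.

Energies come in here. Unless something else is named, an energy here is an electronic energy at ωB97M-V/def2-TZVP on geometries from B3LYP-D3(BJ)/def2-SVP in the gas phase and a barrier is counted from the separated molecules. The blind forecast that the methoxycarbonyloxy member would have the lower barrier holds: the barrier in electronic energy above the separated molecules at ωB97M-V/def2-TZVP//B3LYP-D3(BJ)/def2-SVP in the gas phase for the methoxycarbonyloxy member, 9.4 kcal/mol, is lower than that for the methoxymethyl member, 14.9 kcal/mol. On the size of the gap, the blind forecast of 1.2 kcal/mol for the gap by which the methoxycarbonyloxy member would lie below the other, both barriers taken in electronic energy above the separated molecules at ωB97M-V/def2-TZVP//B3LYP-D3(BJ)/def2-SVP in the gas phase, came out 4.3 kcal/mol too small. Side by side, the barrier in electronic energy above the separated molecules at ωB97M-V/def2-TZVP//B3LYP-D3(BJ)/def2-SVP in the gas phase of the methoxycarbonyloxy member lies 5.5 kcal/mol below that of the methoxymethyl member.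

Now the saddle points themselves, with the two new bonds O7-C4 and C5-C3 as the ones to look at. By bond order is meant the Wiberg bond order in the IAO basis, at B3LYP-D3(BJ)/def2-SVP. The two members are about the same in the C5-C3 distance, the O7-C4 distance, the mean share of their change in bond order that the two forming bonds have made and the synchronicity, all at the transition state. On where the saddle point sits along the path, the transition state is early in both members.

At the product end of the step, the reaction energy in electronic energy between the separate, relaxed molecules of the two sides at ωB97M-V/def2-TZVP//B3LYP-D3(BJ)/def2-SVP in the gas phase for the methoxycarbonyloxy member, -51.2 kcal/mol, is lower than that for the methoxymethyl member, -48.7 kcal/mol. For a second reading of the two barriers, the barrier in electronic energy above the separated molecules at B3LYP-D3(BJ)/def2-SVP in the gas phase for the methoxymethyl member, 9.1 kcal/mol, is higher than that for the methoxycarbonyloxy member, 4.8 kcal/mol.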